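`CC[C@@:3]1(c2ncco2)[CH2:8][C:6](=O)[O:4]1`

What can be read off the drawing, before anything is assumed? The ring carbon C3 carries an ethyl group and an oxazole ring, attached through the oxazole carbon that lies between nitrogen and oxygen. C3 is also bonded to the ring oxygen O4 and to the methylene carbon C8. Beside C8 sits the carbonyl carbon C6, which bears the exocyclic oxygen and closes the ring through O4. The lactone ring has four atoms. All the substitution of that ring stands on C3, and C8 has two hydrogens.

The step as drawn runs `CC[C@@:3]1(c2ncco2)[CH2:8][C:6](=O)[O:4]1>>CC[C:3](c1ncco1)=[CH2:8].O=[C:6]=[O:4]`.

The step drawn here, read from left to right, is a loss of carbon dioxide from a beta-lactone ([2+2] cycloreversion to an alkene).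

What must change? C8-C6 breaks and C3-O4 breaks. C8-C3 rises to a double bond, and O4-C6 rises to a double bond. No bond of the ethyl group or of the oxazole ring is among those that change. A drawing can list these bonds. What it leaves open is how the passage runs, in what sequence the bonds go, and at what cost.

What would one expect from the structures alone? The forecaster reasoned that the two bonds would break in one passage with no discrete intermediate. It thought that cleavage of C3-O4 would develop positive character at C3, a tertiary carbon conjugated with the oxazole ring. O4 should then carry the complementary negative character in a carboxylate-like unit. The forecaster concluded that C3-O4 would stretch ahead of C8-C6, which would break only as that unit flattened toward carbon dioxide. The forecaster pictured the transition state near the middle of the path, with C3-O4 stretched and C8-C6 largely intact. The groups on C3 should lower the cost of opening the ring. Two single bonds would still have to go, and the forecaster argued that the new double bonds would repay them only in part at the transition state.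

That is an argument and nothing more, and each part of it needs a number. Two conventions have to be fixed before any number means anything. Bond orders are Wiberg bond orders in the IAO basis and charges are IAO charges. Unless something else is named, an energy here is an electronic energy at B3LYP-D3(BJ)/def2-SVP in the gas phase, and a barrier is counted from the minimum at the reactant end of the path.

Look at the two ring bonds that must go, C8-C6 and C3-O4. 23% into the stretch of the path in which the bonds change, the electronic energy at B3LYP-D3(BJ)/def2-SVP in the gas phase stands at 18.0 kcal/mol above the minimum at the reactant end of the path; C8-C6 is 1.53 Å long (bond order 0.91), C3-O4 is 1.93 Å long (0.58).

Where on the path is the summit, and how high does it stand? The transition state lies at 56% of the stretch of the path in which the bonds change. The calculation puts the climb to it at a 29.1 kcal/mol barrier in electronic energy above the minimum at the reactant end of the path at B3LYP-D3(BJ)/def2-SVP in the gas phase. Beside it stands a 37.6 kcal/mol barrier in electronic energy above the minimum at the reactant end of the path at ωB97M-V/def2-TZVP//B3LYP-D3(BJ)/def2-SVP in the gas phase. As for the height, the blind forecast of 33.0 kcal/mol for the barrier in electronic energy above the minimum at the reactant end of the path at B3LYP-D3(BJ)/def2-SVP in the gas phase came out 3.9 kcal/mol too high.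

How far have the two ring bonds come at that summit? 56% into the stretch of the path in which the bonds change, the electronic energy at B3LYP-D3(BJ)/def2-SVP in the gas phase stands at 29.1 kcal/mol above the minimum at the reactant end of the path; C8-C6 is 1.71 Å long (bond order 0.65), C3-O4 is 2.26 Å long (0.14). The blind forecast that the transition state would be central holds: judged by how far the bond changes have come, the transition state is central.

Do the two bonds change together, or one after the other? At the transition state, C8-C6 is less advanced than C3-O4. Over the stretch as a whole, C3-O4 reaches half of its change at 36% of the stretch of the path in which the bonds change, while C8-C6 reaches half of its change at 65% of that stretch. Now the sequence. The blind forecast that C3-O4 would change before C8-C6 along the path holds: along the path C3-O4 changes before C8-C6.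

What remains of C8-C6 on the product side of the transition state, and does the path stop there? 97% into the stretch of the path in which the bonds change, the electronic energy at B3LYP-D3(BJ)/def2-SVP in the gas phase stands at 3.9 kcal/mol above the minimum at the reactant end of the path; C8-C6 is 2.23 Å long (bond order 0.10), C3-O4 is 2.48 Å long (0.01). At 97% of that stretch the path is not yet at its end: the energy there lies 20.8 kcal/mol above the minimum at the product end of the path. The step as a whole comes with a reaction energy in electronic energy between the minima at the two ends of the path at B3LYP-D3(BJ)/def2-SVP in the gas phase that comes to -16.9 kcal/mol. The blind forecast that the path would run in one stage holds: the path runs in one stage.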